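How high a barrier stands between this aryl radical and its new ring? The step as drawn is `[C@H]1(C(=C)[C@@]2(CC[C@H]3c4c[c:9]c(c(c4[C@H](C(=O)OC)[C@]13C2)C)OC[CH:6]=[CH2:5])O)O>>c12c([C@@H]3CC[C@@]4(C[C@@]3([C@H]2C(OC)=O)[C@H](O)C4=C)O)c[c:9]2c(OC[CH:6][CH2:5]2)c1C`. In kind, the step is a six-membered ring closure by an aryl radical on an allyl group.

Begin with the structures. In the reactant, C9 is the aromatic carbon with the open valence, and it is bonded to the ring carbon that carries the ether oxygen. That oxygen is bonded to a methylene group, then comes C6, then the terminal carbon C5 of the double bond. A methyl group stands on the other neighbour of the oxygen-bearing carbon. The ester group, the two hydroxyl groups and the exocyclic methylene belong to the polycyclic part of the molecule. One bond forms, C5-C9. C5-C6 turns into a single bond, and the product carries its open valence on C6. The new ring in the product has six atoms: two aromatic carbons, the oxygen and three further carbons.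

How far apart are the two joining carbons at the saddle point, and how much has the double bond stretched there? The computation shows a C5-C6 separation of 1.32 Å at the start of the path. The saddle point shows C5-C9 measuring 2.32 Å at the transition state, alongside C5-C6 measuring 1.34 Å at the transition state. Set beside these stand C5-C9 measuring 1.51 Å at the product end and C5-C6 measuring 1.48 Å at the product end.

Now the energies: counting starts at the reactant-side minimum, in gas-phase electronic energy. Behind the structures and energies stands a neural network potential named OrbMol v2. What does the ring closure cost? This step has a barrier of 8.0 kcal/mol. And what is the energy balance of the whole step? The ring closure comes with a -38.2 kcal/mol reaction energy, from one end of the path to the other. The barrier rests on one initial conformer. The potential approximates ωB97M-V/def2-TZVPD.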